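Start with the groups on and next to the reacting atoms in this drawing: `C[S@:8](=O)[O:1][CH2:7][C:6](c1cccnc1)=[CH2:5]>>C[S@@:8](=O)([CH2:5][C:6](c1cccnc1)=[CH2:7])=[O:1]`. As drawn, from left to right, this step is a [2,3] rearrangement of an allyl sulfinate to an allyl sulfone. What do you find on the left? S8 carries a methyl group, a doubly bonded oxygen and O1, and O1 links S8 to the methylene carbon C7. C7 is bonded to C6. C6 carries a pyridine ring, with one ring carbon between the point of attachment and the ring nitrogen, and C6 also has a double bond to the terminal methylene carbon C5. What do you find on the right? S8 carries the methyl group, two doubly bonded oxygens, one of them O1, and the methylene carbon C5. C5 is bonded to C6, the carbon with the pyridine ring, and C7 is the terminal methylene carbon. Which bonds are new, and which are gone? C5-S8 forms and C7-O1 breaks. What happens between the remaining reacting atoms? C5-C6 drops to a single bond. C6-C7 rises to a double bond, and O1-S8 rises to a double bond. By reaction energy is meant the difference between the reactant and the product, each at its lowest located minimum; electronic energies in the gas phase are used throughout; both levels are run on one set of geometries, from B3LYP-D3(BJ)/def2-SVP. At B3LYP-D3(BJ)/def2-SVP this step's reaction energy is 3.4 kcal/mol; at ωB97M-V/def2-TZVP it is -11.6 kcal/mol; the shift is -15.0 kcal/mol; the two levels give the reaction energy opposite signs. Over 97 counted steps of this class, the shift has a median of -14.6 kcal/mol, eight of ten from -15.5 kcal/mol to -13.5 kcal/mol; among those counted, this step lies inside that span. For a further step of this class, the reaction energy at ωB97M-V/def2-TZVP is estimated as the one at B3LYP-D3(BJ)/def2-SVP less 14.6 kcal/mol; the margin is 1.1 kcal/mol, as far as that span reaches from the median; what the margin covers is the shift's spread among the counted steps, not the error of either level. Worked on this step, 3.4 kcal/mol less 14.6 kcal/mol makes -11.2 kcal/mol, where ωB97M-V/def2-TZVP gives -11.6 kcal/mol; the difference, 0.4 kcal/mol, is inside the margin.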